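In `[H]/[N:6]=[CH:7]/[O:1][C:4](=C)C.[H][H]>>C=[CH:4]C.[NH2:6][CH:7]=[O:1]` two bonds have to form, C4-Ha and N6-Hb, and two have to break, Ha-Hb and C4-O1. In the same step, N6-C7 drops to a single bond and C7-O1 rises to a double bond. The hydrogen molecule hands Ha to C4 and Hb to N6, and the starting molecule comes apart at C4-O1 into propene and formamide.

At the saddle point the reacting atoms form a ring of six atoms: C4, O1, C7, N6, Hb and Ha. That saddle point and the minima on both sides were optimised at B3LYP-D3(BJ)/def2-SVP in the gas phase. Every other level named here is a single point on those structures.

How high does the saddle point stand at the level of its own geometry, and what do the other levels give on the same structures? What follows is electronic energy at B3LYP-D3(BJ)/def2-SVP in the gas phase wherever nothing else is named, with each barrier counted from the separated molecules. For this step the calculation gives a barrier in electronic energy above the separated molecules at B3LYP-D3(BJ)/def2-SVP in the gas phase that comes to 55.8 kcal/mol.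

The first single point yields a barrier in electronic energy above the separated molecules at B3LYP/def2-SVP//B3LYP-D3(BJ)/def2-SVP in the gas phase that comes to 57.7 kcal/mol. The second single point uses another functional and another basis set, and it returns a barrier in electronic energy above the separated molecules at ωB97M-V/def2-TZVP//B3LYP-D3(BJ)/def2-SVP in the gas phase that comes to 64.3 kcal/mol.

What separates the two sides of the reaction, the products against the reactants? The optimised minima give a reaction energy of -30.9 kcal/mol in electronic energy between the separate, relaxed molecules of the two sides at B3LYP-D3(BJ)/def2-SVP in the gas phase. The first single point yields a reaction energy of -33.6 kcal/mol in electronic energy between the separate, relaxed molecules of the two sides at B3LYP/def2-SVP//B3LYP-D3(BJ)/def2-SVP in the gas phase. The second single point returns a reaction energy of -31.2 kcal/mol in electronic energy between the separate, relaxed molecules of the two sides at ωB97M-V/def2-TZVP//B3LYP-D3(BJ)/def2-SVP in the gas phase.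

Which way and by how much does each barrier differ from the one at the level of the geometry? Taking the single points in the same order, the first one differs by the dispersion term, and at B3LYP-D3(BJ)/def2-SVP, in electronic energy, the D3(BJ) dispersion term lowers the barrier, counted from the separated molecules, by 1.9 kcal/mol. For the second single point, in electronic energy in the gas phase, the change from B3LYP-D3(BJ)/def2-SVP to ωB97M-V/def2-TZVP//B3LYP-D3(BJ)/def2-SVP raises the barrier, counted from the separated molecules, by 8.5 kcal/mol.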